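We begin at the reactant end of the path, before any bond has started to change, with two separate molecules in front of you. Read the step as drawn from left to right: `C[C:8]#[N+:4][S-:3].CC(=O)O[C:6]1=[CH:5]CCC1>>CC(=O)O[C@@:6]12CCC[C@@H:5]1[S:3][N:4]=[C:8]2C`. The step drawn here, read from left to right, is a 1,3-dipolar cycloaddition of a nitrile sulfide to an alkene.

What stands on the left? Take the nitrile sulfide. Its atoms run in a chain from C8 through N4 to S3. C8 carries a methyl group and is triply bonded to N4, and N4 is singly bonded to S3. Now look at the formal charges: N4 is drawn with a plus and S3 with a minus.

And the other molecule? It is a cyclopentene, the alkene of this step. Its double bond joins C6 and C5. C6 carries an ester group through the single-bonded ester oxygen, and the carbonyl carbon of that group holds a methyl group. C5 carries one hydrogen. Each of these two alkene carbons also has a methylene group of the ring as a neighbour.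

Which atoms meet? Compare the two sides and you find that C8 meets C6, so the new bond C8-C6 forms. S3 meets C5, so the new bond S3-C5 forms. You can put this in words of substituents too: the end of the chain with the methyl group meets the ring carbon with the ester group, and the sulfur end meets the ring carbon with the hydrogen.

What happens to the bonds already there? C6-C5 drops to a single bond. C8-N4 is drawn triple on the left and double on the right. The formal charges of the left side are absent on the right.

What have you got at the product end? The product is a bicycle. A new ring of five atoms, holding one sulfur and one nitrogen, shares an edge with the old carbocycle, which also has five atoms. Walk around the new ring: C5, S3, N4, C8, C6, and back to C5. The methyl group stays on C8. C6 now has four neighbours: the ester oxygen, C8, C5 and a ring methylene group. C5 holds its hydrogen, S3, C6 and a ring methylene group.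

At B3LYP-D3(BJ)/def2-SVP in the gas phase: electronic energies, counted from the complex of the two partners; a bond's progress is the share made of its change in Wiberg bond order between the path's two ends. The step has a barrier of 16.8 kcal/mol and a reaction energy of -32.8 kcal/mol. The saddle point has C8-C6 at 2.30 Å (bond order 0.28) and S3-C5 at 2.64 Å (bond order 0.30). At the saddle point the two forming bonds have come 30% of their way on the mean; its class, 410 steps computed alike, has a median of 27%, with eight of ten from 22% to 32%: this step lies inside that span. These steps split at their median reaction energy, -33.6 kcal/mol: the more downhill half has its saddle points at a median of 26%, the other half at 29%: in this class the bonds have come less far at the saddle points of the more downhill steps; this step is of the less downhill half. Its class beside two others computed alike, in the order of their median reaction energies; each gives that median and the median of how far the bonds have come at the saddle points: this step's class, 410 steps: -33.6 kcal/mol, 27%; a transfer of two hydrogens from an amine borane to a carbonyl group, 97 steps: -15.3 kcal/mol, 38%; a Cope rearrangement, 509 steps: -2.0 kcal/mol, 49%. A next step of this step's class has 5 points to allow for around the class's median: eight of ten or more of its steps keep within that; less far the more downhill that next step is. With the geometries unchanged, a better level, ωB97M-V/def2-TZVP, gives this step a reaction energy of -42.0 kcal/mol. At ωB97M-V/def2-TZVP the median reaction energy for this step's class would be about -44 kcal/mol in place of -33.6 kcal/mol.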